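`CC(=O)[N-:7]/[N+:6](C)=[N:3]/C(F)(F)F.C[C:9]#[CH:5]`

Three nitrogens in a row, N7, N6 and N3, make up the chain of `CC(=O)[N-:7]/[N+:6](C)=[N:3]/C(F)(F)F`, and each bears a substituent of its own: an acetyl group on N7, a methyl group on the central N6 and a trifluoromethyl group on N3. Its partner `C[C:9]#[CH:5]` has a methyl group on C9 and a hydrogen on C5. The step as drawn is `CC(=O)[N-:7]/[N+:6](C)=[N:3]/C(F)(F)F.C[C:9]#[CH:5]>>CC(=O)[N:7]1[N:6](C)[N:3](C(F)(F)F)[C:9](C)=[CH:5]1`. As drawn, from left to right, this step is a 1,3-dipolar cycloaddition of an azimine to an alkyne. In the chain, N7 carries a formal negative charge and is bonded to the carbonyl carbon of the acetyl group. The central N6 carries a formal positive charge; it is joined to N7 by a single bond and to N3 by a double bond. N7 and N3 are the two ends of the chain, and C9 and C5 are the two ends of the triple bond. The drawn product pairs these ends in one particular way: N3, the end with the trifluoromethyl group, is bonded to C9, the carbon with the methyl group, and N7, the end with the acetyl group, is bonded to C5, the carbon with the hydrogen. Two bonds form, N3-C9 and N7-C5. In the same step, N3-N6 drops to a single bond and C9-C5 drops from a triple to a double bond. New in the product `CC(=O)[N:7]1[CH:5]=[C:9](C)[N:3](C(F)(F)F)[N:6]1C` is a five-membered ring of N7, N6, N3, C9 and C5, in which each of the three nitrogens bears three single bonds and no formal charge. Both barriers are electronic energies in the gas phase, counted from the separated molecules, on geometries from B3LYP-D3(BJ)/def2-SVP. At B3LYP-D3(BJ)/def2-SVP this step's barrier is 7.3 kcal/mol, at B3LYP-D3(BJ)/def2-TZVP 12.7 kcal/mol: a move by +5.4 kcal/mol. Over 255 steps of the class, computed alike, that change has a median of +5.2 kcal/mol; its middle eight tenths run from +3.7 kcal/mol to +6.3 kcal/mol: this step lies inside that span. A next step of this class computed alike: its barrier at B3LYP-D3(BJ)/def2-SVP plus the class's median, give or take 1.5 kcal/mol, is what to expect at B3LYP-D3(BJ)/def2-TZVP: it held in eight of ten or more of these steps. Held against this step: the sum, 12.5 kcal/mol, lies 0.2 kcal/mol from the barrier at B3LYP-D3(BJ)/def2-TZVP, 12.7 kcal/mol: inside the allowance.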